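`c1cncc([C:9]2([N+:7](=[O:8])[O-:6])CCC[CH2:1]2)c1`

C9, a quaternary carbon of a five-membered carbocycle, carries a nitro group bound through N7 and a pyridine ring attached by the carbon meta to the ring nitrogen. Beside it stands C1, a ring methylene carbon bearing the named hydrogen H1. The nitro group is drawn with a formal positive charge on N7, a double bond from N7 to O8 and a formal negative charge on O6. Along the drawn chain, H1 and O6 are linked through C1, C9 and N7. The reaction as drawn is `c1cncc([C:9]2([N+:7](=[O:8])[O-:6])CCC[CH2:1]2)c1>>[O:8]=[N:7][OH:6].c1cncc([C:9]2=[CH:1]CCC2)c1`. As drawn, from left to right, this step is a five-centre loss of nitrous acid from a nitroalkane. H1-C1 and C9-N7 break, H1-O6 forms, and C1-C9 rises to a double bond. The carbocycle of the product `[CH:1]1=[C:9](c2cccnc2)CCC1` is now a cyclopentene, with C9 bearing the pyridine ring and C1 a single hydrogen. The other product, `[O:8]=[N:7][OH:6]`, has the former H1 on O6. The two barriers told here count from the reactant at its lowest located minimum; in this class one molecule passes through the saddle point; all at B3LYP-D3(BJ)/def2-SVP in the gas phase, the geometries and harmonic frequencies too. To the electronic barrier is added the change in zero-point energy, the energy that a molecule's vibrations keep even at absolute zero. On this step a correction of -5.0 kcal/mol links the electronic barrier, 36.8 kcal/mol, to the barrier with zero-point energy, 31.8 kcal/mol. 94 steps counted for the class: a median correction of -5.3 kcal/mol, four in five between -5.5 kcal/mol and -4.9 kcal/mol; this step's correction lies inside that range. The rule to carry over: electronic barrier less 5.3 kcal/mol gives the barrier with zero-point energy, within 0.4 kcal/mol for at least four in five counted steps. For this step the median correction gives 31.5 kcal/mol, the computed barrier 31.8 kcal/mol: a gap of 0.3 kcal/mol, inside the margin.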